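The bonds we have to make and break all sit in one line on the board: `C[C:4](=[CH2:2])[C:3](F)=[CH2:1].N#Cc1cccc([CH:5]=[O:9])c1>>C[C:4]1=[C:3](F)[CH2:1][O:9][C@@H:5](c2cccc(C#N)c2)[CH2:2]1`. Two bonds form, C2-C5 and C1-O9. C5-O9 drops to a single bond. In the other molecule, C2-C4 drops to a single bond, C3-C1 drops to a single bond, and C4-C3 rises to a double bond. Reading the structures, C3 carries the fluorine, C4 carries the methyl group, and C5 carries the benzene ring with its cyano group. The product has a ring of six atoms: C1, O9, C5, C2, C4 and C3.

The step drawn here, read from left to right, is a hetero-Diels-Alder reaction of a diene with a heterodienophile.

We take the saddle point and the minima on both sides as optimised at B3LYP-D3(BJ)/def2-SVP. At that saddle point the reacting atoms form a ring of six atoms, and its shape is endo. Every other level here is a single point on those geometries. Three questions go on the board. How high is the barrier at the geometry's own level? What do the other two levels give for this saddle point? How far does each of them stand from the geometry's own level?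

Unless the sentence names something else, read every energy as electronic energy at B3LYP-D3(BJ)/def2-SVP in the gas phase and every barrier as measured from the separated molecules.

Starting with the geometry's own level, the calculation gives a 19.5 kcal/mol barrier at B3LYP-D3(BJ)/def2-SVP in the gas phase, in electronic energy, above the separated molecules. We keep the structures, and the next single point comes out as a 17.1 kcal/mol barrier at PBE0-D3(BJ)/def2-SVP//B3LYP-D3(BJ)/def2-SVP in the gas phase, in electronic energy, above the separated molecules. Next to it on the board we write a 24.4 kcal/mol barrier at ωB97X-D/6-311+G(d,p)//B3LYP-D3(BJ)/def2-SVP in the gas phase, in electronic energy, above the separated molecules.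

Now we turn to the two ends of the step, in the same order of levels. The optimisation level itself yields a reaction energy of -23.5 kcal/mol at B3LYP-D3(BJ)/def2-SVP in the gas phase, in electronic energy, between the separate, relaxed molecules of the two sides. The first single point provides a reaction energy of -32.5 kcal/mol at PBE0-D3(BJ)/def2-SVP//B3LYP-D3(BJ)/def2-SVP in the gas phase, in electronic energy, between the separate, relaxed molecules of the two sides. The second single point provides a reaction energy of -24.5 kcal/mol at ωB97X-D/6-311+G(d,p)//B3LYP-D3(BJ)/def2-SVP in the gas phase, in electronic energy, between the separate, relaxed molecules of the two sides.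

That leaves the third question, and we go back to the barrier. For the first single point, going from B3LYP-D3(BJ)/def2-SVP to PBE0-D3(BJ)/def2-SVP//B3LYP-D3(BJ)/def2-SVP, in electronic energy in the gas phase, lowers the barrier, counted from the separated molecules, by 2.4 kcal/mol. For the second, going from B3LYP-D3(BJ)/def2-SVP to ωB97X-D/6-311+G(d,p)//B3LYP-D3(BJ)/def2-SVP, in electronic energy in the gas phase, raises the barrier, counted from the separated molecules, by 4.9 kcal/mol.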